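On the diene `C1CC1/[CH:5]=[CH:3]/[CH:2]=[CH2:6]`, C5 carries a cyclopropyl group and C6 is a plain methylene end. On the alkene `CO/[CH:9]=[CH:8]/C#N`, C9 carries a methoxy group and C8 carries a cyano group. Those four carbons are the reacting ends. The step as drawn runs `C1CC1/[CH:5]=[CH:3]/[CH:2]=[CH2:6].CO/[CH:9]=[CH:8]/C#N>>CO[C@@H:9]1[C@H:5](C2CC2)[CH:3]=[CH:2][CH2:6][C@H:8]1C#N`.

The step drawn here, read from left to right, is a Diels-Alder reaction.

C6-C8 forms and C5-C9 forms, and these two new bonds close a six-membered carbon ring in the product. The methoxy group and the cyclopropyl group end up on neighbouring ring carbons, and the cyano group stays on C8. C2-C3 rises to a double bond. C6-C2, C3-C5 and C8-C9 each drop to a single bond.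

The saddle point of this step is an exo one, with the cyano group as the reference group, and its reacting atoms form a ring of six. This saddle point and the minima on both sides were optimised at B3LYP-D3(BJ)/def2-SVP. The two other levels are single points on those same structures. Anyone planning this reaction has plain questions. How high is the barrier at the geometry's own level? What do the other levels give for it? How far apart do those numbers lie?

Unless something else is named, barriers are counted from the separated molecules and given in electronic energy, in the gas phase, at B3LYP-D3(BJ)/def2-SVP. The calculation gives this step a 20.7 kcal/mol barrier above the separated molecules, in electronic energy at B3LYP-D3(BJ)/def2-SVP in the gas phase. The first single point on those structures shows a 22.1 kcal/mol barrier above the separated molecules, in electronic energy at M06-2X/6-31G(d)//B3LYP-D3(BJ)/def2-SVP in the gas phase. The second single point comes out with a 25.7 kcal/mol barrier above the separated molecules, in electronic energy at M06-2X/def2-TZVP//B3LYP-D3(BJ)/def2-SVP in the gas phase.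

Now the energy of the whole step, from one side of the arrow to the other. The optimisation level has a reaction energy that comes to -35.2 kcal/mol between the separate, relaxed molecules of the two sides, in electronic energy at B3LYP-D3(BJ)/def2-SVP in the gas phase. The first single point shows a reaction energy that comes to -42.2 kcal/mol between the separate, relaxed molecules of the two sides, in electronic energy at M06-2X/6-31G(d)//B3LYP-D3(BJ)/def2-SVP in the gas phase. The second single point comes out with a reaction energy that comes to -35.7 kcal/mol between the separate, relaxed molecules of the two sides, in electronic energy at M06-2X/def2-TZVP//B3LYP-D3(BJ)/def2-SVP in the gas phase.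

How far does each barrier lie from the one at the geometry's own level? Taking the single points in the same order, from B3LYP-D3(BJ)/def2-SVP to M06-2X/6-31G(d)//B3LYP-D3(BJ)/def2-SVP the barrier, counted from the separated molecules, rises by 1.4 kcal/mol; both barriers are in electronic energy in the gas phase. For the second single point, from B3LYP-D3(BJ)/def2-SVP to M06-2X/def2-TZVP//B3LYP-D3(BJ)/def2-SVP the barrier, counted from the separated molecules, rises by 5.0 kcal/mol; both barriers are in electronic energy in the gas phase.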